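Study note on one step: `COC(=O)[c:8]1c(=O)o[cH:4][cH:3][cH:1]1.C/[CH:9]=[CH:2]/C=O>>COC(=O)[C@:8]12C(=O)O[C@H:4]([CH:3]=[CH:1]1)[C@@H:2](C=O)[C@@H:9]2C`.

On seeing these structures, the forecaster thought that both molecules were electron-poor. It reasoned that the lactone carbonyl and the ester on C8 would do this on one side, and that the formyl group on C2 would do it on the other.

As drawn, from left to right, this step is a Diels-Alder reaction of a 2-pyrone with an alkene.

Partner A is `COC(=O)[c:8]1[cH:1][cH:3][cH:4]oc1=O`, which bears C1, C3, C4 and C8, and partner B is `C/[CH:9]=[CH:2]/C=O`, which bears C2 and C9. Read off the drawing: C8-C9 and C4-C2 form, C1-C3 rises to a double bond, and C8-C1, C3-C4 and C9-C2 drop to single bonds.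

The forecaster reasoned that neither partner was a strong donor and that the orbital match would be poor. It argued that this should push the barrier up, and that loss of stabilization in the pyrone ring should push it further. The forecaster expected C4-C2 to be the more advanced bond at the transition state, since C4 would be polarized by the ring oxygen and C2 activated by the formyl group, though that last premise is probably mistaken, as the formyl group mainly activates the far carbon, C9. It expected C8-C9 to lag considerably, since C8 would become quaternary. The forecaster reasoned that the heat from two new sigma bonds would be offset by the lost delocalization of the pyrone. It concluded that the net driving force and the barrier would put the transition state roughly midway along the path.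

Now the calculation. The saddle point carries a single imaginary frequency of 466i cm-1. The path runs in one stage.

Geometry comes next. The optimised structure has C8-C9 measuring 2.24 Å at the transition state. The forecast of 2.55 Å for C8-C9 was 0.31 Å too long. The other new bond comes with C4-C2 measuring 2.12 Å. The forecast of 2.15 Å for C4-C2 was 0.03 Å too long, which counts as a hit. For scale, the path ends with C8-C9 measuring 1.58 Å at the product end of the path and C4-C2 measuring 1.55 Å. Of the stretching of the two forming bonds in the imaginary mode, C8-C9 makes up 42%.

The charges are IAO charges and the bond orders are of Wiberg's kind, in the IAO basis, at B3LYP-D3(BJ)/def2-SVP. For the forming bonds, the saddle point has C8-C9 with a bond order of 0.37 at the transition state and C4-C2 with a bond order of 0.42. Around the ring stand C1-C3 with a bond order of 1.54, C8-C1 with a bond order of 1.28 and C3-C4 with a bond order of 1.29. The old alkene bond has C9-C2 with a bond order of 1.36. How far have the new bonds come? C8-C9 has made 40% of its change in bond order, and C4-C2 has made 44% of its change in bond order. The two forming bonds have made 42% of their change in bond order on average. The blind forecast that the transition state would be central holds: this is a central transition state.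

For the energies, energies are given in enthalpy at ωB97M-V/def2-TZVP//B3LYP-D3(BJ)/def2-SVP in the gas phase, unless something else is named, and a barrier is counted from the separated molecules. The frontier orbitals come next: the gap from the HOMO of partner A to the LUMO of partner B at B3LYP-D3(BJ)/def2-SVP, 5.3 eV, is larger than the gap from the HOMO of partner B to the LUMO of partner A at B3LYP-D3(BJ)/def2-SVP, 4.5 eV. Then the charge: partner A has taken up 0.03 e of charge at the transition state, and partner B has given up 0.03 e of charge at the transition state.

Reaching the saddle point means distorting both molecules. The electronic distortion energy of partner A at B3LYP-D3(BJ)/def2-SVP in the gas phase, 24.1 kcal/mol, is larger than that of partner B, 14.3 kcal/mol. Against that stands an electronic interaction energy of -23.5 kcal/mol between the two distorted partners at the transition state at B3LYP-D3(BJ)/def2-SVP in the gas phase. The 24.1 kcal/mol of electronic energy to distort partner A, the 14.3 kcal/mol of electronic energy to distort partner B and the electronic interaction energy of -23.5 kcal/mol between them add up to the barrier of 14.9 kcal/mol in electronic energy above the separated molecules at B3LYP-D3(BJ)/def2-SVP in the gas phase.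

Over the whole step, the calculation gives a reaction energy in enthalpy between the separate, relaxed molecules of the two sides at ωB97M-V/def2-TZVP//B3LYP-D3(BJ)/def2-SVP in the gas phase that comes to -24.0 kcal/mol. Last comes the height of the pass, with a barrier of 19.1 kcal/mol in enthalpy above the separated molecules at ωB97M-V/def2-TZVP//B3LYP-D3(BJ)/def2-SVP in the gas phase. The blind forecast of 27.0 kcal/mol for the barrier in enthalpy above the separated molecules at ωB97M-V/def2-TZVP//B3LYP-D3(BJ)/def2-SVP in the gas phase was 7.9 kcal/mol too high.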